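`C1CC([C:8]2=[CH:6][CH2:9]O[CH2:5]2)C1`

Two ring carbons carry the hydrogens that leave, C9 and C5, and each is a methylene carbon bonded to the ring oxygen on one side and to a carbon of the alkene on the other: `C1CC([C:8]2=[CH:6][CH2:9]O[CH2:5]2)C1>>C1CC([c:8]2[cH:6][cH:9]o[cH:5]2)C1.[H][H]`. The step drawn here, read from left to right, is a loss of dihydrogen from a five-membered ring (a 1,4-elimination across the ring). The starting material `[CH:6]1=[C:8](C2CCC2)[CH2:5]O[CH2:9]1` is a dihydrofuran, a five-membered ring of four carbons and one oxygen, with its one ring double bond between C8 and C6. C8 carries the cyclobutyl group and has no hydrogen of its own, while C6 carries one hydrogen. C5 is bonded to C8, so the cyclobutyl group stands on the direct neighbour of C5. C9 is bonded to C6, so the direct neighbour of C9 bears a hydrogen and no carbon substituent. Each methylene carbon gives up one of its two hydrogens: the H5-C5 bond breaks and the C9-H9 bond breaks. The two departing atoms join, as the H5-H9 bond forms. Inside the ring, C5-C8 rises to a double bond, C6-C9 rises to a double bond, and C8-C6 drops to a single bond. The ring oxygen stays bonded to both of its carbons, and the four-membered ring of the cyclobutyl group takes no part in any bond change as drawn. The products are dihydrogen, `[H][H]`, and the furan `[cH:9]1[cH:6][c:8](C2CCC2)[cH:5]o1`, whose ring now has two double bonds, with C9 and C5 each bearing one hydrogen. Electronic energies in the gas phase, barriers from the reactant at its lowest located minimum; both levels on geometries from B3LYP-D3(BJ)/def2-SVP. At B3LYP-D3(BJ)/def2-SVP this step's barrier is 51.5 kcal/mol, at ωB97M-V/def2-TZVP 54.6 kcal/mol: a move by +3.1 kcal/mol. The 149 steps of its class computed alike show +2.8 kcal/mol in the median for that change, eight of ten between +2.2 kcal/mol and +3.6 kcal/mol: this step lies inside that span. For a next step of this class computed alike: add the class's median to the barrier at B3LYP-D3(BJ)/def2-SVP and allow for 0.8 kcal/mol: so near the sum came to the barrier at ωB97M-V/def2-TZVP in eight of ten or more of these steps. Held against this step: the sum, 54.3 kcal/mol, lies 0.3 kcal/mol from the barrier at ωB97M-V/def2-TZVP, 54.6 kcal/mol: inside the allowance.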